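`C/[CH:7]=[CH:8]/[CH+][C:4](C(F)(F)F)=[CH2:1]`

What has to happen to the bonds C1-C7, C1-C4 and C8-C7 in `C/[CH:7]=[CH:8]/[CH+][C:4](C(F)(F)F)=[CH2:1]>>C[C@H:7]1[CH2:1][C+:4](C(F)(F)F)C=[CH:8]1`, and what barrier does this step have? As drawn, from left to right, this step is a 4 pi electrocyclic ring closure of a pentadienyl cation.

C1-C7 has to be made, and it is the one new sigma bond of the step. C1-C4 drops to a single bond, and C8-C7 drops to a single bond. No bond breaks outright, and no atom enters or leaves.

The reactant is an open chain of five carbons, running C7, C8, an unlabelled carbon, C4, C1. Double bonds are drawn at both ends of this chain, one between C7 and C8, the other between C4 and C1. The formal positive charge stands on the unlabelled central carbon, which bears one hydrogen. The atoms that have to join are the two chain ends. C1 is a methylene end with two hydrogens. C7 carries a hydrogen and a methyl group, and its double bond is drawn trans, with the methyl group and the central carbon on opposite sides. C8 carries a hydrogen, and C4 carries the trifluoromethyl group.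

The product is a five-membered carbocycle, closed by the new bond C1-C7. C7 is now a stereocentre, drawn with one configuration. The one double bond of the ring stands between C8 and the formerly central carbon, and the formal positive charge stands on C4, which keeps the trifluoromethyl group.

Counted from the reactant at its lowest located minimum: electronic energies, gas phase, geometries from B3LYP-D3(BJ)/def2-SVP throughout. The barrier of this step: 15.7 kcal/mol at M06-2X/def2-TZVP; 14.1 kcal/mol at ωB97M-V/def2-TZVP; the move, -1.6 kcal/mol. Its class, 188 steps computed alike, has a median of -1.2 kcal/mol for that change, with eight of ten from -1.7 kcal/mol to -0.8 kcal/mol: this step lies inside that span. What to allow for on a next step of this class computed alike: 0.5 kcal/mol around the barrier at M06-2X/def2-TZVP with the class's median added, as in eight of ten or more of these steps. For this step too the sum came within the allowance: 14.5 kcal/mol, 0.4 kcal/mol from its barrier at ωB97M-V/def2-TZVP; with nothing added the two barriers lie 1.6 kcal/mol apart; this step is itself among the 188 steps counted.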